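`C[C:4]1=[CH:9]C[C:6](=O)[C:5]1=O`

Notes to self on the ring of reacting atoms: at the saddle point C4, C5, C6 and C9 form a ring of four atoms, and every bond that changes lies in it. The whole step is `C[C:4]1=[CH:9]C[C:6](=O)[C:5]1=O>>C[C:4](=[C:5]=O)[CH:9]1C[C:6]1=O`.

Reading the reactant `C[C:4]1=[CH:9]C[C:6](=O)[C:5]1=O` as drawn: a five-membered carbocycle with a methyl group on C4, a double bond C4-C9, one methylene carbon between C9 and C6, and two neighbouring carbonyl carbons, C6 and C5. C5 is bonded to C4 and closes the cycle. Now the product `C[C:4](=[C:5]=O)[CH:9]1C[C:6]1=O`. C5-C6 breaks, which opens the five-membered cycle between the two carbonyl carbons. C6-C9 forms, and C6, C9 and the methylene carbon then make a three-membered cycle that keeps the C6 carbonyl group. C4-C9 drops to a single bond. C5-C4 rises to a double bond, so C5 ends up doubly bonded to C4 on one side and to its oxygen on the other. In short, C6 moves from C5 over to C9.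

The saddle point and the two minima were optimised at B3LYP-D3(BJ)/def2-SVP; each of the other levels is a single point on those structures. What I want to keep for later: how high is the barrier for this step, and what number does each of the other levels attach to it? How does the energy between the two end minima come out at each level?

Convention for everything below: energies are given in electronic energy at B3LYP-D3(BJ)/def2-SVP in the gas phase, unless something else is named, and a barrier is counted from the minimum at the reactant end of the path.

Barriers: with the saddle point and the minima on both sides kept as optimised at B3LYP-D3(BJ)/def2-SVP, the barrier in electronic energy above the minimum at the reactant end of the path in the gas phase comes to 82.3 kcal/mol at B3LYP-D3(BJ)/def2-SVP, 81.7 kcal/mol at B3LYP/def2-SVP, 83.4 kcal/mol at M06-2X/def2-TZVP and 84.7 kcal/mol at ωB97M-V/def2-TZVP.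

Reaction energies next. The geometry's own level yields a 44.8 kcal/mol reaction energy in electronic energy between the minima at the two ends of the path at B3LYP-D3(BJ)/def2-SVP in the gas phase. Leaving out the D3 term, the calculation has a 43.9 kcal/mol reaction energy in electronic energy between the minima at the two ends of the path at B3LYP/def2-SVP//B3LYP-D3(BJ)/def2-SVP in the gas phase. The next single point comes to a 41.1 kcal/mol reaction energy in electronic energy between the minima at the two ends of the path at M06-2X/def2-TZVP//B3LYP-D3(BJ)/def2-SVP in the gas phase. The remaining one puts down a 43.9 kcal/mol reaction energy in electronic energy between the minima at the two ends of the path at ωB97M-V/def2-TZVP//B3LYP-D3(BJ)/def2-SVP in the gas phase.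

Now the shifts of the barrier, same order of levels. In electronic energy in the gas phase, the change from B3LYP-D3(BJ)/def2-SVP to B3LYP/def2-SVP//B3LYP-D3(BJ)/def2-SVP moves the barrier, counted from the minimum at the reactant end of the path, by 0.5 kcal/mol, which counts as about the same. In electronic energy in the gas phase, the change from B3LYP-D3(BJ)/def2-SVP to M06-2X/def2-TZVP//B3LYP-D3(BJ)/def2-SVP raises the barrier, counted from the minimum at the reactant end of the path, by 1.2 kcal/mol. In electronic energy in the gas phase, the change from B3LYP-D3(BJ)/def2-SVP to ωB97M-V/def2-TZVP//B3LYP-D3(BJ)/def2-SVP raises the barrier, counted from the minimum at the reactant end of the path, by 2.4 kcal/mol.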